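`C[C:1](C)=[CH2:8].N=[C:7]=[O:9]`

Two bonds have to be made: C8-C7 forms between the methylene end of `[CH2:8]=[C:1](C)C` and the central carbon of `N=[C:7]=[O:9]`, and C1-O9 forms between the carbon that bears the two methyl groups and the oxygen. No bond is broken outright. C1-C8 drops to a single bond, and C7-O9 drops to a single bond as well. The carbon-nitrogen double bond stays outside the new ring of `[H]/N=C1\CC(C)(C)O1`.

What shape does the saddle point take? C1, C8, C7 and O9 are the reacting atoms, and at the transition state they form a ring of four atoms.

At which level were the structures found, and from where is the climb counted? For everything below, the level is B3LYP-D3(BJ)/def2-SVP in the gas phase and the energies are given in electronic energy, unless something else is named; a barrier is counted from the separated molecules.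

The structures of this step were then kept, and two other levels were applied to them as single points. How does the number for this one saddle point differ from level to level?

Take the shifts in turn. According to the calculation, going from B3LYP-D3(BJ)/def2-SVP to M06-2X/def2-TZVP//B3LYP-D3(BJ)/def2-SVP, in electronic energy in the gas phase, raises the barrier, counted from the separated molecules, by 4.7 kcal/mol.

And the remaining level? Here going from B3LYP-D3(BJ)/def2-SVP to ωB97M-V/def2-TZVP//B3LYP-D3(BJ)/def2-SVP, in electronic energy in the gas phase, raises the barrier, counted from the separated molecules, by 2.6 kcal/mol.

How high, then, does the saddle point stand at each of the three? At the level of the geometry, the approach of the two molecules meets a barrier in electronic energy above the separated molecules at B3LYP-D3(BJ)/def2-SVP in the gas phase that comes to 43.0 kcal/mol.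

On the same structures, the computed value is a barrier in electronic energy above the separated molecules at M06-2X/def2-TZVP//B3LYP-D3(BJ)/def2-SVP in the gas phase that comes to 47.7 kcal/mol.

The last single point yields a barrier in electronic energy above the separated molecules at ωB97M-V/def2-TZVP//B3LYP-D3(BJ)/def2-SVP in the gas phase that comes to 45.7 kcal/mol.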